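In `Fc1c(F)c(F)c([N:9]=[N+:7]=[N-:6])c(F)c1F.NC(=O)[CH:5]=[CH2:2]>>NC(=O)[C@@H:5]1[N:6]=[N:7][N:9](c2c(F)c(F)c(F)c(F)c2F)[CH2:2]1`, a pentafluorophenyl ring sits on N9, the azide nitrogen at one end of the chain N9, N7, N6, and a primary amide group sits on C5, one end of the alkene. As drawn, from left to right, this step is a 1,3-dipolar cycloaddition of an azide to an alkene. One reactant is pentafluorophenyl azide, a benzene ring with five fluorine atoms and one azide group. Its azide unit is a chain of three nitrogen atoms, drawn with a positive formal charge on the central atom N7 and a negative formal charge on the terminal atom N6. The two ring carbons next to the one bearing N9 each carry a fluorine atom. The other reactant is acrylamide, whose double bond C2-C5 ends in a methylene carbon, C2. The product is one molecule, a triazoline: a five-membered ring of three nitrogen atoms and two carbon atoms. Two new bonds close this ring: N9-C2 joins the aryl-bearing nitrogen to the methylene end, and N6-C5 joins the terminal nitrogen to the amide-bearing carbon. N9-N7 drops to a single bond, C2-C5 drops to a single bond, and the product is drawn with no formal charges. C5 is a stereocentre in the product, drawn as one configuration. Both reaction energies are taken between the separate, relaxed molecules of the two sides, the reactant side's energy being taken off the product side's; the level is B3LYP-D3(BJ)/def2-SVP in the gas phase, for geometries and harmonic frequencies too; the class is one in which two molecules become one. The correction of this step is +4.4 kcal/mol: its reaction energy is -29.9 kcal/mol in electronic energy and -25.5 kcal/mol with zero-point energy. Zero-point energy is what vibrations hold even at absolute zero; where two molecules join, part of their translation and rotation turns into new vibrations, which add to the product side's zero-point energy. Over all 22,029 computed steps in which two molecules become one, whatever their class, none larger than 28 non-hydrogen atoms, the middle one of the corrections is +4.5 kcal/mol; four in five stay between +3.4 kcal/mol and +5.6 kcal/mol; where no class is known, add 4.5 kcal/mol to the electronic reaction energy and keep a margin of 1.1 kcal/mol. That margin comes from the classes counted, most of them cycloadditions, and holds less often outside them. In this one class 636 steps are counted: median correction +4.0 kcal/mol, four fifths of them between +3.6 kcal/mol and +4.5 kcal/mol; this step's own correction lies inside that range. On a further step of the class the estimate of the reaction energy with zero-point energy is its electronic reaction energy plus 4.0 kcal/mol, give or take 0.5 kcal/mol, as far as that range reaches from the median; neither margin says how accurate a reaction energy is at this level: each measures the spread of the correction. Here the rule by the count of molecules yields -25.4 kcal/mol and the calculation -25.5 kcal/mol: a gap of 0.1 kcal/mol, inside that rule's margin of 1.1 kcal/mol. The class's rule, worked likewise: -29.9 kcal/mol plus 4.0 kcal/mol gives -25.9 kcal/mol, 0.4 kcal/mol from the computed -25.5 kcal/mol, inside the class's margin of 0.5 kcal/mol; on this step the rule by the count of molecules is the closer of the two.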